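`C/[CH:5]=[C:7](C)\[CH:6]=[C:8](/N)O`

Take the ring of four atoms in which the bonds change: at the saddle point of this step, you find the reacting atoms C5, C7, C6 and C8 in that ring. As drawn, the reaction is `C/[CH:5]=[C:7](C)\[CH:6]=[C:8](/N)O>>C[C@H:5]1[C:7](C)=[CH:6][C@@:8]1(N)O`. In this step a carbon-carbon bond forms, a carbon-carbon single bond becomes a double bond and two carbon-carbon double bonds become single bonds; the steps of its class, steps that start from one molecule, taken from a public data set and computed anew, all share this pattern of bonds between the same elements. Of a structure only the changing bonds, and which of them have an atom in common, decide on membership; 10 non-hydrogen atoms is the largest member's size.

What do you start from? You start from one open-chain molecule with two double bonds, C5-C7 and C6-C8, and the single bond C7-C6 between them. What sits on these four carbons? C5 carries a methyl group and one hydrogen, C7 carries a second methyl group, and C6 carries one hydrogen. C8 carries an amino group and a hydroxyl group, both on that one carbon. The molecule has no formal charge.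

Which atoms have to join? You join the outer carbons of the two double bonds, C5 and C8, and the chain closes on itself: C8-C5 forms. C8-C6 drops to a single bond, C7-C5 drops to a single bond, and C7-C6 rises to a double bond. What is new in the product? It has a four-membered carbon ring, in which C5 now bears its methyl group and hydrogen as a stereocentre, and C8 bears its amino and hydroxyl groups as a second stereocentre.

One level throughout, B3LYP-D3(BJ)/def2-SVP, gas phase, geometries and harmonic frequencies included; in this class one molecule passes through the saddle point; each barrier is taken from the minimum at the reactant end of the path. The energy that vibrations keep at absolute zero, the zero-point energy, differs between starting point and saddle point: that difference is added to the electronic barrier. -1.5 kcal/mol: that is the correction of this step, whose barrier is 46.4 kcal/mol in electronic energy and 44.9 kcal/mol with zero-point energy. -1.3 kcal/mol is the median correction over 344 of the class's steps, and -1.8 kcal/mol to -0.8 kcal/mol holds four in five of them; the step told here lies inside that range. For a further step of the class: its electronic barrier less 1.3 kcal/mol, margin 0.5 kcal/mol: enough in at least four of five counted steps. On this step the rule predicts 45.1 kcal/mol, the calculation finds 44.9 kcal/mol, 0.2 kcal/mol away, inside the margin.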